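The groups at the reacting atoms can be read from the drawn reaction, `[CH:4]#[N+:9][NH-:2].C[C:3](C1CC1)=[CH2:8]>>C[C@:3]1(C2CC2)[CH:4]=[N:9][NH:2][CH2:8]1`: a single hydrogen sits on each end of the nitrile imine, C4 and N2, while a methyl group and a cyclopropyl group sit on C3 of the alkene. The step drawn here, read from left to right, is a 1,3-dipolar cycloaddition of a nitrile imine to an alkene. The nitrile imine `[CH:4]#[N+:9][NH-:2]` is a chain of three atoms, C4, N9 and N2. C4 is joined to N9 by a triple bond, N9 carries the formal positive charge and N2 carries the formal negative charge. Beyond its two hydrogens, the chain bears no substituent. The alkene `[CH2:8]=[C:3](C)C1CC1` has its double bond between C3, which holds no hydrogen, and C8, a methylene end with two hydrogens. The cyclopropyl group is attached to C3 through one of its ring carbons, and its three-membered ring stands outside the list of bonds that change. Two bonds form: C4-C3 joins the carbon end of the chain to the disubstituted alkene carbon, and N2-C8 joins the nitrogen end of the chain to the methylene end. C4-N9 drops to a double bond, and C3-C8 drops to a single bond. N9-N2 is drawn as a single bond on both sides of the reaction. In the calculated transition state, the reacting atoms form a ring of five atoms. The product `C[C@:3]1(C2CC2)[CH:4]=[N:9][NH:2][CH2:8]1` is neutral in every atom as drawn and holds a new five-membered ring. In it, C3 is a drawn stereocentre bearing the methyl group, the cyclopropyl group, C4 and C8, while C4 and N2 each retain their hydrogen. Geometries from B3LYP-D3(BJ)/def2-SVP; on them electronic energies in the gas phase, barriers from the separated molecules. This step's barrier is 14.2 kcal/mol at B3LYP/def2-SVP and 7.6 kcal/mol at B3LYP-D3(BJ)/def2-SVP: it moves by -6.6 kcal/mol. For that change the class's median is -6.6 kcal/mol over 173 steps computed alike; eight of ten lie between -7.9 kcal/mol and -5.7 kcal/mol; this step lies inside that span. For a next step of this class computed alike: add the class's median to the barrier at B3LYP/def2-SVP and allow for 1.3 kcal/mol: in eight of ten or more of these steps the sum lay that near the barrier at B3LYP-D3(BJ)/def2-SVP. For this step the sum is 7.6 kcal/mol and the barrier at B3LYP-D3(BJ)/def2-SVP 7.6 kcal/mol: 0.0 kcal/mol apart, within the allowance; without the median added the miss is 6.6 kcal/mol; this step is itself among the 173 steps counted.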